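`Clc1cccc([C:7]([CH:6]=[C:5]=[O:3])=[O:10])c1.[CH:8]#[CH:9]`

Read the drawing from the reacting atoms outward. C7 carries the chlorophenyl ring and is double-bonded to the carbonyl oxygen O10. C6 sits next to it and bears a single hydrogen. C5, the next carbon along the chain, is the central carbon of the ketene and holds O3. The other molecule is plain acetylene: C8 and C9 carry hydrogen and nothing else. The reaction as drawn is `Clc1cccc([C:7]([CH:6]=[C:5]=[O:3])=[O:10])c1.[CH:8]#[CH:9]>>Clc1cccc(-[c:7]2[cH:6][c:5](=[O:3])[cH:9][cH:8][o:10]2)c1`. As drawn, from left to right, this step is a [4+2] cycloaddition of an alpha-oxoketene with an alkyne to a 4H-pyran-4-one. Two bonds form, O10-C8 and C5-C9. The ring of the drawn product has six atoms. O3 stays outside that ring, and C7 keeps its chlorophenyl group.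

The forecaster reasoned that C5 should be the most electrophilic site and the natural point of first contact. The forecaster thought O10 would join in only once electrons had begun to shift along the chain. It concluded that C5-C9 would change before O10-C8. The forecaster reasoned that acetylene would be a poor partner and push the barrier up; the electrophilic C5 should hold it down. The forecaster inferred that the expected release of energy should put the transition state in a central position. The forecaster pictured one transition state with the closure of O10-C8 coming behind the saddle, so the path would run in two stages.

What follows is electronic energy at B3LYP-D3(BJ)/def2-SVP in the gas phase wherever nothing else is named, with each barrier counted from the complex of the two partners. Also, the bond orders are of Wiberg's kind, in the IAO basis. Two distances carry the story along the path: O10-C8 and C5-C9. At 2% of the stretch of the path in which the bonds change the electronic energy at B3LYP-D3(BJ)/def2-SVP in the gas phase is 13.4 kcal/mol above the complex of the two partners, with O10-C8 at 2.39 Å (bond order 0.05), C5-C9 at 2.46 Å (0.08).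

Where does the transition state lie? The transition state lies at 32% of the stretch of the path in which the bonds change. The blind forecast that the transition state would be central does not hold: judged by how far the bond changes have come at the transition state, 24% on average (under 40% early, over 60% late), the transition state is early; the per cent of the stretch says where it lies on the way, which is another measure.

How high is that saddle? The calculation gives a 25.8 kcal/mol barrier in electronic energy above the complex of the two partners at ωB97M-V/def2-TZVP//B3LYP-D3(BJ)/def2-SVP in the gas phase. The path itself carries a 19.9 kcal/mol barrier in electronic energy above the complex of the two partners at B3LYP-D3(BJ)/def2-SVP in the gas phase. The blind forecast of 27.0 kcal/mol for the barrier in electronic energy above the complex of the two partners at B3LYP-D3(BJ)/def2-SVP in the gas phase lies 7.1 kcal/mol over the calculated value.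

Do the two new bonds change at once or one after the other? C5-C9 reaches half of its change at 45% of the stretch of the path in which the bonds change, and O10-C8 reaches half of its change at 57% of that stretch. The blind forecast that C5-C9 would change before O10-C8 along the path has the numbers leaning for it: they put C5-C9 ahead, though not by enough on every measure for a firm call. As for the shape of the path, the forecast that the path would run in two stages does not hold: the path has a single stage.

Now back to O10-C8 and C5-C9 at the close of the stretch. At 99% of the stretch of the path in which the bonds change the electronic energy at B3LYP-D3(BJ)/def2-SVP in the gas phase is 43.1 kcal/mol below the complex of the two partners, with O10-C8 at 1.47 Å (bond order 1.00), C5-C9 at 1.50 Å (1.02). At 99% of that stretch the path is not yet at its end: the energy there lies 15.8 kcal/mol above the minimum at the product end of the path. The step has a reaction energy of -58.9 kcal/mol in electronic energy between the minima at the two ends of the path at B3LYP-D3(BJ)/def2-SVP in the gas phase.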